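What the forecaster could see: the structures and the bonds that change. What it could not see: any energy, any length, any number from the calculation. The reaction as drawn is `C[N:4](C)CC1C(C)(N(C(C)(C=1)C)O)C.CNC(=O)[CH2:7][Cl:1]>>[CH2:7](C(NC)=O)[N+:4](C)(C)CC1=CC(N(O)C1(C)C)(C)C.[Cl-:1]`.

What happens here is a halide displacement at carbon by a tertiary amine.

My reading of the drawing: the substrate has a five-membered ring with a hydroxyl group on the ring nitrogen. N4 carries two methyl groups and a methylene group attached to that ring. C7 stands between the amide carbonyl carbon and Cl1. N4-C7 forms and C7-Cl1 breaks, so two neutral molecules give a cation and a chloride ion.

The forecaster reasoned that a separation of opposite charges should make the step hard. It thought that the carbonyl next to C7 should help, and that the amide hydrogen could lean toward the departing chlorine. It judged that the groups on the ring should lie too remote from N4 to matter much. The forecaster concluded that these effects should bring the barrier below what a simple alkyl chloride would need. For the transition state, the forecaster expected C7-Cl1 to be stretched far beyond its normal length. It reasoned that chloride should depart somewhat ahead of the approach of the nitrogen. It expected N4-C7 to remain noticeably longer than a finished bond.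

Now the calculation.

The source of structures and energies is a neural network potential named OrbMol v2.

Throughout these notes, numbers mean gas-phase electronic energy, counted from the partners' complex, except where stated.

This step has a 28.5 kcal/mol barrier. The blind forecast of 23.0 kcal/mol for the barrier turned out 5.5 kcal/mol too low. One initial conformer underlies the barrier.

Next, the geometry at the reacting carbon: the transition state has an angle N4-C7-Cl1 of 170° at the transition state. For the bonds themselves, bond orders (Wiberg) and charges are those of GFN2-xTB. The transition state shows a bond order of 0.37 for N4-C7 at the transition state and a bond order of 0.49 for C7-Cl1. On the two partners, the substrate has given up charge at the saddle point, and the chloroacetamide has taken up charge at the transition state.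

Now the lengths, one bond at a time, starting with the bond to chlorine. The reactant shows C7-Cl1 at 1.79 Å at the reactant end of the path, and the transition state shows a C7-Cl1 separation of 2.32 Å at the saddle point. The forecast of 2.38 Å for C7-Cl1 proved 0.06 Å too long.

Then the bond to nitrogen. The product shows N4-C7 of length 1.51 Å at the end of the path, and the transition state shows an N4-C7 length of 2.02 Å in the transition structure. The guess of 2.00 Å for N4-C7 ended up 0.02 Å too short. The potential imitates ωB97M-V with def2-TZVPD.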